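How do I read this reaction from the two starting molecules through to the ring, one bond at a time?

Start at the reactant end of the path, with the structures as drawn, and take your time over them: `COC(=O)[N-:7][N+:9](C)=[CH2:3].CNC(=O)[CH:2]=[CH2:5]>>CNC(=O)[C@@H:2]1[CH2:3][N:9](C)[N:7](C(=O)OC)[CH2:5]1`.

As drawn, from left to right, this step is a 1,3-dipolar cycloaddition of an azomethine imine to an alkene.

Read the left side atom by atom. The dipole `COC(=O)[N-:7][N+:9](C)=[CH2:3]` has a chain of three atoms to watch: the methylene end C3, then N9, then N7. C3 is double-bonded to N9, which carries a methyl group and a formal positive charge. N9 is singly bonded to N7, which carries a formal negative charge and a methoxycarbonyl group. The alkene `CNC(=O)[CH:2]=[CH2:5]` has C2, which bears the methylcarbamoyl group, double-bonded to the methylene end C5.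

Now the right side. The product `CNC(=O)[C@@H:2]1[CH2:3][N:9](C)[N:7](C(=O)OC)[CH2:5]1` has a five-membered ring. Follow it round: C2, C3, N9, N7, C5, and back to C2. Set the two sides next to each other and you can see that two bonds form, C3-C2 and N7-C5. C3-N9 drops to a single bond, and C2-C5 drops to a single bond.

Those two forming bonds are the ones to keep your eye on. Three things are open: where the top of the path lies, how far each forming bond has come there, and how the two change relative to each other.

Two conventions for what comes next. The setting, unless another is named: electronic energy, B3LYP-D3(BJ)/def2-SVP, the gas phase, with a barrier measured from the complex of the two partners. Charges are IAO charges and bond orders are Wiberg bond orders in the IAO basis.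

Take the atom pairs C3 and C2, N7 and C5, which stand in separate molecules on the left side of the reaction. 25% of the way along the stretch of the path in which the bonds change, the electronic energy at B3LYP-D3(BJ)/def2-SVP in the gas phase lies 7.3 kcal/mol above the complex of the two partners; C3-C2 measures 2.69 Å (bond order 0.10), N7-C5 measures 2.42 Å (0.13).

Where does the transition state lie? The transition state is reached at 49% of the stretch of the path in which the bonds change. The calculation finds a barrier that comes to 10.0 kcal/mol above the complex of the two partners, in electronic energy at B3LYP-D3(BJ)/def2-SVP in the gas phase. Beside it stands a barrier that comes to 12.0 kcal/mol above the complex of the two partners, in electronic energy at ωB97M-V/def2-TZVP//B3LYP-D3(BJ)/def2-SVP in the gas phase. The transition state is exo, with methylcarbamoyl as the reference group on the alkene, and s-trans at the non-reacting carbonyl group on C2.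

Is that transition state early or late? Early or late is judged here by the bond orders: on average the two forming bonds have come 32% of their way at the transition state (early under 40%, late over 60%), which makes it early; the place on the way, in per cent of the stretch, is a second measure.

Which of the two new bonds has come further at that point? At the transition state, N7-C5 and C3-C2 are about equally far along.

And along the whole stretch, do C3-C2 and N7-C5 change together or one after the other? Along the path N7-C5 and C3-C2 change together. C3-C2 reaches half of its change at 62% of the stretch of the path in which the bonds change, and N7-C5 reaches half of its change at 61% of that stretch. The path has a single stage.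

Return to C3-C2 and N7-C5 once more. 98% of the way along the stretch of the path in which the bonds change, the electronic energy at B3LYP-D3(BJ)/def2-SVP in the gas phase lies 24.8 kcal/mol below the complex of the two partners; C3-C2 measures 1.67 Å (bond order 0.91), N7-C5 measures 1.59 Å (0.90). At 98% of that stretch the path is not yet at its end: the energy there lies 9.4 kcal/mol above the minimum at the product end of the path. The calculation gives a reaction energy of -34.2 kcal/mol between the minima at the two ends of the path, in electronic energy at B3LYP-D3(BJ)/def2-SVP in the gas phase.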